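Take the bonds that have to be made and broken between the labelled atoms of `C[C:7](=[O:9])[N-:1][N+:8]#[C:2]c1ccco1>>C[c:7]1[o:9][c:2](-c2ccco2)[n:8][n:1]1`. As drawn, from left to right, this step is a ring closure of an N-acyl nitrile imine to a 1,3,4-oxadiazole.

What do you have in the reactant? Read it from the left. A methyl group stands on C7, and C7 carries a double bond to O9 and a single bond to N1. N1 bears the formal negative charge, and its neighbour N8 bears the formal positive charge. N8 is triply bonded to C2, and C2 carries a furan ring, attached through the ring carbon next to the furan oxygen. You are looking at an open chain of five atoms, O9, C7, N1, N8 and C2, with the carbonyl oxygen at one end and the carbon bearing the furan ring at the other.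

Which bond is new? C2-O9 forms, and it joins the two ends of that chain. Does any bond break outright? None does, and you can check that no atom leaves, none joins and no hydrogen shifts. The remaining changes are changes of order: C7-O9 drops to a single bond, N1-C7 rises to a double bond, and C2-N8 drops from a triple to a double bond. The nitrogen-nitrogen bond is drawn single on both sides.

What you get is `C[c:7]1[n:1][n:8][c:2](-c2ccco2)[o:9]1`, with a new five-membered ring closed by C2-O9 and both formal charges gone. O9 now bears two carbons, C7 with its methyl group and C2 with its furan ring.

Gas phase, electronic energies, barriers from the reactant at its lowest located minimum; the geometries come from B3LYP-D3(BJ)/def2-SVP. From B3LYP/def2-SVP to B3LYP-D3(BJ)/def2-SVP this step's barrier goes from 6.6 kcal/mol to 5.7 kcal/mol: by -0.9 kcal/mol. The class's own record, 97 steps computed alike: a median move of -1.1 kcal/mol, eight of ten from -1.2 kcal/mol to -0.8 kcal/mol: this step lies inside that span. The barrier at B3LYP/def2-SVP with the class's median added came within 0.3 kcal/mol of the barrier at B3LYP-D3(BJ)/def2-SVP in eight of ten or more of these steps: allow for as much on a next step of the class. For this step too the sum came within the allowance: 5.5 kcal/mol, 0.2 kcal/mol from its barrier at B3LYP-D3(BJ)/def2-SVP; without the median added the miss is 0.9 kcal/mol; this step is itself among the 97 steps counted.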